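What exactly changes between the two sides of this step, and what can I carry over to a further step like it?

Begin with the groups on and next to the reacting atoms, as drawn: `Clc1ccccc1C[C:2]#[CH:3].C[S:9][OH:8]>>C[S@:9]([C:2](Cc1ccccc1Cl)=[CH2:3])=[O:8]`. The step drawn here, read from left to right, is a syn addition of a sulfenic acid to an alkyne over five centres, giving the vinyl sulfoxide.

The left side holds two molecules, the right side one. The alkyne `[CH:3]#[C:2]Cc1ccccc1Cl` ends in C3, which carries one hydrogen, and its inner carbon C2 carries a methylene group that links it to a benzene ring with a chlorine on the neighbouring ring carbon. The sulfenic acid `C[S:9][OH:8]` has a methyl group on S9, with S9 bonded to O8 and O8 bonded to H8. The vinyl sulfoxide `[CH2:3]=[C:2](Cc1ccccc1Cl)[S@@:9](C)=[O:8]` has two new bonds, C3-H8 and C2-S9, and the O8-H8 bond is gone. H8 passes from O8 to C3. C3-C2 drops to a double bond, and the sulfur-oxygen link, single on the left, is drawn double on the right. In the product C2 bears S9 and the methylene group, and C3 bears two hydrogens as a methylene end. S9 bears the methyl group and O8, and it is drawn with one definite configuration.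

A reaction energy is the difference between the separate, relaxed molecules of the two sides; both levels are run on one set of geometries, from B3LYP-D3(BJ)/def2-SVP; all energies are electronic energies in the gas phase. The reaction energy of this step is -29.4 kcal/mol at B3LYP-D3(BJ)/def2-SVP, -31.9 kcal/mol at ωB97M-V/def2-TZVP; that is a shift of -2.5 kcal/mol. Within the class, over 289 counted steps, the same change of level shifts the reaction energy by -4.4 kcal/mol in the median, by -5.1 kcal/mol to -2.8 kcal/mol in eight of ten; this step is among those counted and lies over that span. For a further step in this class, the reaction energy at ωB97M-V/def2-TZVP is estimated as the one at B3LYP-D3(BJ)/def2-SVP less 4.4 kcal/mol; 1.6 kcal/mol is the margin, that span's farthest reach from its median; what the margin covers is the shift's spread among the counted steps, not the error of either level. For this step the rule yields -29.4 kcal/mol less 4.4 kcal/mol, that is -33.8 kcal/mol, against -31.9 kcal/mol at ωB97M-V/def2-TZVP; the difference, 1.9 kcal/mol, is outside the margin.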